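Let us put the reaction on the board: `C[C@@:7]12[C:5](=O)C[C@@H:4]1[NH:6]2>>[H]/[N:6]=[C:7](/C)[C@H:4]1C[C:5]1=O`. The forecaster thought that both ends would pay for their small rings, the fused bicycle on the left and the three-membered ketone on the right.

Let us read the drawing slowly, because everything we say next hangs on it. On the left, C7 carries the methyl group, N6, C4 and C5. The atoms C7, C4 and N6 make a three-membered ring. The atoms C7, C5, the methylene carbon and C4 make a four-membered ketone ring, and the two rings share C7 and C4. On the right, C5, C4 and the methylene carbon make a three-membered ketone ring, and C4 carries C7, which has its methyl group and a double bond to N6. Two bonds break and one forms: C4-C5 forms, while C7-C5 and N6-C4 break. C7-N6 rises to a double bond. So C5 has changed its partner from C7 to C4, and the four-membered ketone ring has become a three-membered one.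

Now we follow the forecaster's reasoning from that drawing. The forecaster reasoned that the high energy of the fused reactant should bring the barrier down. It reasoned that the three-membered ketone in the product should limit the energy gained, so the transition state should come no sooner than the middle of the path. The forecaster thought that the methyl group on C7 would help the developing double bond to nitrogen a little. It inferred a figure for the barrier and a transition state that would sit centrally. The forecaster reasoned that the four-membered ring would already hold C4 and C5 close together, so the new bond should have little travel to make. The forecaster expected N6-C4 to stretch only moderately as N6 built its double bond to C7. It guessed a distance for each of these two bonds.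

Now we turn to the calculation, and before any energy goes on the board we fix the setting: the level is ωB97M-V/def2-TZVP//B3LYP-D3(BJ)/def2-SVP in the gas phase and the energies are given in electronic energy, unless something else is named; a barrier is counted from the minimum at the reactant end of the path. We take the energy of the climb to begin with. The calculation gives a barrier of 85.9 kcal/mol in electronic energy above the minimum at the reactant end of the path at ωB97M-V/def2-TZVP//B3LYP-D3(BJ)/def2-SVP in the gas phase. The blind forecast of 37.0 kcal/mol for the barrier in electronic energy above the minimum at the reactant end of the path at ωB97M-V/def2-TZVP//B3LYP-D3(BJ)/def2-SVP in the gas phase lies 48.9 kcal/mol under the calculated value. Across the whole step we have a reaction energy of 4.4 kcal/mol in electronic energy between the minima at the two ends of the path at ωB97M-V/def2-TZVP//B3LYP-D3(BJ)/def2-SVP in the gas phase. What does the path look like between its two ends? The path runs in one stage.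

Let us go to the saddle point and begin with the new bond. It ends up with a C4-C5 distance of 1.48 Å at the product end of the path, and the optimised saddle point has a C4-C5 distance of 1.62 Å at the transition state. The forecast of 1.90 Å for C4-C5 is 0.28 Å longer than the calculated value. Next comes the bond to nitrogen, which starts with an N6-C4 distance of 1.44 Å at the reactant end of the path and stands at the saddle point with an N6-C4 distance of 2.26 Å at the transition state. The forecast of 2.00 Å for N6-C4 is 0.26 Å shorter than the calculated value. The bond that C5 gives up starts with a C7-C5 distance of 1.51 Å at the reactant end of the path, and the saddle point has a C7-C5 distance of 1.69 Å at the transition state. C7-C5 at the transition state, 1.69 Å, is longer than C4-C5, 1.62 Å.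

Distances alone leave open how far each bond has come, so we bring in a second measure, and bond orders are Wiberg bond orders in the IAO basis and charges are IAO charges, at B3LYP-D3(BJ)/def2-SVP. At the saddle point we read C4-C5 with a bond order of 0.63 at the transition state and C7-C5 with a bond order of 0.59. Beside them stand N6-C4 with a bond order of 0.28 and C7-N6 with a bond order of 1.52. The bond order of N6-C4 at the transition state, 0.28, is smaller than that of C7-C5, 0.59. We can also look at the two atoms that part company: the reactant has a charge of -0.02 e on C4 at the reactant end of the path and a charge of -0.39 e on N6, and the saddle point has a charge of -0.17 e on C4 at the transition state and a charge of -0.34 e on N6.

We can now put each bond on its own scale. C4-C5 stands at 66% of its change in bond order, C7-C5 stands at 39% of its change in bond order and N6-C4 stands at 75% of its change in bond order. N6-C4 is further along than C7-C5 at the transition state. The three forming and breaking bonds have made 60% of their change in bond order on average at the transition state, with a synchronicity of 0.83 at the transition state. Where, then, does the saddle point stand on the path? The blind forecast that the transition state would be central does not hold: the saddle point is late.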